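Which bonds have to be made and which broken in `C/[N:2]=[CH:5]/[C:1](C1OCCO1)=[N+:7]=[N-:4]>>C[n:2]1[cH:5][c:1](C2OCCO2)[n:7][n:4]1`? One bond forms, N2-N4, and the drawing shows none that breaks. Before trusting any number, look at what the atoms are. N2 carries the methyl group and is drawn doubly bonded to C5. C5 is joined to C1, which bears the ring with two oxygens. C1 is doubly bonded to N7, and N7 to N4, with a formal positive charge on N7 and a formal negative charge on N4. Joining N4 to N2 closes a five-membered ring of N2, C5, C1, N7 and N4, and the methyl group stays on N2. As drawn, from left to right, this step is a ring closure of an alpha-diazoimine to a 1,2,3-triazole.

What has to be known now? How high is the barrier to this closure, and how far does the figure differ when the level changes? The convention comes first. The level is B3LYP-D3(BJ)/def2-SVP in the gas phase and the energies are given in electronic energy, unless something else is named; a barrier is counted from the reactant at its lowest located minimum. The saddle point and the minima on both sides were optimised at that level, and every other level below is a single point on those geometries. The calculation finds a 9.2 kcal/mol barrier in electronic energy above the reactant at its lowest located minimum at B3LYP-D3(BJ)/def2-SVP in the gas phase. For the two ends of the step there is a reaction energy in electronic energy between the separate, relaxed molecules of the two sides at B3LYP-D3(BJ)/def2-SVP in the gas phase that comes to -22.2 kcal/mol.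

A sceptic changes one thing at a time, and the basis set comes first. What becomes of these two numbers? On those geometries the calculation brings a 9.3 kcal/mol barrier in electronic energy above the reactant at its lowest located minimum at B3LYP-D3(BJ)/def2-TZVP//B3LYP-D3(BJ)/def2-SVP in the gas phase. Its companion for the ends of the step is a reaction energy in electronic energy between the separate, relaxed molecules of the two sides at B3LYP-D3(BJ)/def2-TZVP//B3LYP-D3(BJ)/def2-SVP in the gas phase that comes to -19.8 kcal/mol. How large is the shift? Going from B3LYP-D3(BJ)/def2-SVP to B3LYP-D3(BJ)/def2-TZVP//B3LYP-D3(BJ)/def2-SVP, in electronic energy in the gas phase, moves the barrier, counted from the reactant at its lowest located minimum, by 0.2 kcal/mol, which counts as about the same.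

The basis set now stays as it is, and the functional changes, in two further levels. What does the first of them report? Here the saddle point stands at a 9.2 kcal/mol barrier in electronic energy above the reactant at its lowest located minimum at ωB97M-V/def2-TZVP//B3LYP-D3(BJ)/def2-SVP in the gas phase. The two ends of the step are separated by a reaction energy in electronic energy between the separate, relaxed molecules of the two sides at ωB97M-V/def2-TZVP//B3LYP-D3(BJ)/def2-SVP in the gas phase that comes to -27.5 kcal/mol. And against the starting level? Going from B3LYP-D3(BJ)/def2-SVP to ωB97M-V/def2-TZVP//B3LYP-D3(BJ)/def2-SVP, in electronic energy in the gas phase, moves the barrier, counted from the reactant at its lowest located minimum, by 0.1 kcal/mol, which counts as about the same.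

One functional remains to be tested on the same geometries. The calculation comes to a 10.0 kcal/mol barrier in electronic energy above the reactant at its lowest located minimum at ωB97X-D/def2-TZVP//B3LYP-D3(BJ)/def2-SVP in the gas phase. For the ends of the step it has a reaction energy in electronic energy between the separate, relaxed molecules of the two sides at ωB97X-D/def2-TZVP//B3LYP-D3(BJ)/def2-SVP in the gas phase that comes to -26.5 kcal/mol. What is the last shift? Going from B3LYP-D3(BJ)/def2-SVP to ωB97X-D/def2-TZVP//B3LYP-D3(BJ)/def2-SVP, in electronic energy in the gas phase, moves the barrier, counted from the reactant at its lowest located minimum, by 0.9 kcal/mol, which counts as about the same.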